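`C[B:5](C)[CH:8]1[CH:1]=[CH:9][CH:6]=[CH:3]1`

B5-C1 has to be made and B5-C8 has to be broken in `C[B:5](C)[CH:8]1[CH:1]=[CH:9][CH:6]=[CH:3]1>>C[B:5](C)[CH:1]1[CH:8]=[CH:3][CH:6]=[CH:9]1`. As drawn, from left to right, this step is a [1,5]-sigmatropic shift of a boryl group around a cyclopentadiene ring. The molecules on the two sides of this step are the same, though atoms have changed places: the step is degenerate. The starting molecule is a cyclopentadiene, a five-membered carbon ring with a dimethylboryl group on its one saturated carbon. That carbon is C8, which bears boron B5 and one hydrogen, and its ring neighbours are C1 and C3. Boron carries two methyl groups besides C8. The ring double bonds are C1-C9 and C6-C3, linked through the single bond C9-C6. In the product, C1 is the saturated carbon, bearing B5 and one hydrogen. C8-C3 rises to a double bond, C9-C6 rises to a double bond, C1-C9 drops to a single bond, and C6-C3 drops to a single bond. On geometries from B3LYP-D3(BJ)/def2-SVP throughout: electronic energies in the gas phase, with barriers from the reactant at its lowest located minimum. Between B3LYP-D3(BJ)/def2-SVP and ωB97M-V/def2-TZVP this step's barrier moves by -0.4 kcal/mol: from 3.8 kcal/mol to 3.4 kcal/mol. The median move among 92 steps of its class computed alike is -0.7 kcal/mol; the middle eight tenths reach from -2.2 kcal/mol to +0.2 kcal/mol: this step lies inside that span. The steps scatter around the class's median move, -0.7 kcal/mol, by more than its size, so mind the allowance first; for a next step of this class computed alike, add the class's median to its barrier at B3LYP-D3(BJ)/def2-SVP and allow 1.5 kcal/mol either way for the barrier at ωB97M-V/def2-TZVP: in eight of ten cases or more a counted step stayed within the allowance. By themselves this step's two barriers differ by 0.4 kcal/mol; the median puts the sum at 3.1 kcal/mol, a distance of 0.3 kcal/mol: within the allowance. This step is not among the 92 steps counted.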